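Notes to self on the fragmentation of `C=[C:2]([NH:6]N)[CH:5](C)[CH:3]=O` into `C=C=CC` and `NNC=O`.

On seeing the structures, the forecaster pictured a four-centre reorganisation through one puckered arrangement of the reacting atoms. As drawn, N6 sits on C2 and moves over to the aldehyde carbon C3. That means N6-C3 forms. C5-C3 breaks. N6-C2 breaks. The carbon skeleton that stays behind is the allene, and the nitrogen fragment leaves with the formyl group attached. The labelled version, to keep the atoms straight: `C=[C:2]([NH:6]N)[CH:5](C)[CH:3]=O>>C=[C:2]=[CH:5]C.N[NH:6][CH:3]=O`.

The forecaster reasoned that a four-centre shuffle of this sort would get no special stabilisation at its saddle point. It expected a price for making the cumulated diene, and it expected some payback from turning the aldehyde into an amide-like group. The barrier guess would come from weighing these against each other.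

On the geometry, the forecaster argued that the lone pair on N6 should make it a good nucleophile toward C3. It mistakenly thought that donation from N6 into the neighbouring alkene would weaken the attachment of N6 to C2, when such donation in fact strengthens that bond. The forecaster judged attack at the carbonyl to be the easy part and expected the carbon-carbon scission to be the costly part. From this the forecaster concluded that the transition state should be central. The forming nitrogen-carbon contact was expected to be on its way in, and the breaking one was expected to be stretched beyond its resting length but not yet gone.

Now the calculation, item by item. The reacting atoms N6, C2, C5 and C3 form a ring of four atoms at the saddle point, and the path runs in one stage. The mode that carries the system over the top has a single imaginary frequency of 511i cm-1.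

Lengths come next, starting with the new bond. The optimised saddle point has N6-C3 at 1.50 Å at the transition state, against N6-C3 at 1.36 Å at the product end of the path. The blind forecast of 1.85 Å for N6-C3 at the transition state came out 0.35 Å too long.

The nitrogen-carbon bond that goes starts as N6-C2 at 1.40 Å at the reactant end of the path, and at the top I find N6-C2 at 1.91 Å at the transition state. For this distance, the forecast of 2.05 Å for N6-C2 came out 0.14 Å too long, which counts as a hit.

The carbon-carbon bond completes the set of lengths. For my own reference the structures show C5-C3 at 1.52 Å at the reactant end of the path and C5-C3 at 2.22 Å at the transition state.

Then the energy. Convention for these notes: what follows is electronic energy at ωB97M-V/def2-TZVP on geometries from B3LYP-D3(BJ)/def2-SVP in the gas phase wherever nothing else is named, with each barrier counted from the minimum at the reactant end of the path. With the small basis the climb comes out as a 63.1 kcal/mol barrier in electronic energy above the minimum at the reactant end of the path at B3LYP-D3(BJ)/def2-SVP in the gas phase. The reference value is a 67.8 kcal/mol barrier in electronic energy above the minimum at the reactant end of the path at ωB97M-V/def2-TZVP//B3LYP-D3(BJ)/def2-SVP in the gas phase. On the height, the blind forecast of 44.0 kcal/mol for the barrier in electronic energy above the minimum at the reactant end of the path at ωB97M-V/def2-TZVP//B3LYP-D3(BJ)/def2-SVP in the gas phase came out 23.8 kcal/mol too low. The two ends of the path are separated by a reaction energy in electronic energy between the minima at the two ends of the path at ωB97M-V/def2-TZVP//B3LYP-D3(BJ)/def2-SVP in the gas phase that comes to 14.1 kcal/mol.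

What remains is how far the bonds have come at the top. A note on definitions: bond orders are Wiberg bond orders in the IAO basis and charges are IAO charges, at B3LYP-D3(BJ)/def2-SVP. Bond by bond, N6-C3 stands at 69% of its change in bond order at the transition state, and C5-C3 stands at 70% of its change in bond order. For the other breaking bond, N6-C2 stands at 62% of its change in bond order. Over the set, on average the three forming and breaking bonds stand at 67% of their change in bond order, and the calculation attaches a synchronicity of 0.96 at the transition state. Where the saddle point sits along the path: the blind forecast that the transition state would be central does not hold: the transition state is late.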